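`CC(=O)[N-:8][N+:7](C)=[CH2:1].N#C[CH:4]=[CH2:3]`

Read as drawn, the reaction carries an acetyl group on N8, a methyl group on N7 and a cyano group on C4, while C1 and C3 are plain methylene ends: `CC(=O)[N-:8][N+:7](C)=[CH2:1].N#C[CH:4]=[CH2:3]>>CC(=O)[N:8]1[N:7](C)[CH2:1][C@@H:4](C#N)[CH2:3]1`. As drawn, from left to right, this step is a 1,3-dipolar cycloaddition of an azomethine imine to an alkene.

In the azomethine imine, `[CH2:1]=[N+:7](C)[N-:8]C(C)=O`, a chain of three atoms runs from C1 through N7 to N8. C1 bears two hydrogens and no other group, and a double bond joins it to N7. N7 carries the methyl group and the formal positive charge. N8, bound to N7 by a single bond, carries the formal negative charge and the acetyl group, whose carbonyl carbon stands directly next to this reacting nitrogen. The alkene, `[CH2:3]=[CH:4]C#N`, offers two carbons joined by a double bond. C3 is its unsubstituted methylene end. C4 bears one hydrogen and the cyano group, whose carbon is bound directly to it.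

Two new bonds join the molecules. C1-C4 forms between the methylene end of the azomethine imine and the cyano-bearing carbon of the alkene. N8-C3 forms between the acetyl-bearing nitrogen and the methylene end of the alkene. No bond breaks outright: C1-N7 drops to a single bond, and C4-C3 drops to a single bond.

The product, `CC(=O)[N:8]1[CH2:3][C@H:4](C#N)[CH2:1][N:7]1C`, is a saturated five-membered ring of three carbons and two nitrogens, in the order N8, N7, C1, C4, C3. The connectivity can be read directly from that order: the cyano-bearing C4 is bonded to C1, the carbon attached to N7, and C3 stands between C4 and N8. Neither nitrogen bears a formal charge in the product, as drawn. The acetyl group stays on N8, the methyl group on N7 and the cyano group on C4, each unchanged as drawn. C4 now holds four different substituents and is drawn with one defined configuration.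

The calculation locates the transition state of this step in the exo shape. From that saddle point a path was traced down to both ends. How far have C1-C4 and N8-C3 come at the saddle point?

How far a bond has come means the share that it has made of its change in Wiberg bond order between the path's two ends; energies are electronic, at B3LYP-D3(BJ)/def2-SVP, in the gas phase, counted from the complex of the two partners. This step's barrier is 4.8 kcal/mol and its reaction energy -38.2 kcal/mol. The saddle point in numbers: C1-C4 2.41 Å (bond order 0.26) and N8-C3 2.09 Å (bond order 0.38). At the saddle point the two forming bonds have come 31% of their way on the mean; its class, 120 steps computed alike, has a median of 31%, with eight of ten from 27% to 34%: this step lies inside that span. These steps split at their median reaction energy, -37.5 kcal/mol: the more downhill half has its saddle points at a median of 31%, the other half at 32%: in this class the two halves do not part clearly; this step is of the more downhill half. Three classes, computed alike and ordered by their median reaction energies, each with that median and, behind it, the median of how far the bonds have come at its saddle points: this step's own class, 120 steps: -37.5 kcal/mol, 31%; 54 steps of the kind a ring closure of an alpha-diazoimine to a 1,2,3-triazole: -22.4 kcal/mol, 20%; 58 steps of the kind a 1,5-electrocyclisation of a vinyldiazo compound to a 3H-pyrazole: -2.4 kcal/mol, 41%. At the more reliable ωB97M-V/def2-TZVP the median reaction energy for the 1,5-electrocyclisation of a vinyldiazo compound to a 3H-pyrazole would be about -9 kcal/mol in place of -2.4 kcal/mol.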